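I start with what is drawn. The 2-furyl reaction is `c1coc(/[CH:7]=[CH:3]/[CH:1]=[CH2:6])c1.FC(F)[CH:8]=[O:9]>>FC(F)[C@@H:8]1[C@H:7](c2ccco2)[CH:3]=[CH:1][CH2:6][O:9]1`. The diene is `c1coc(/[CH:7]=[CH:3]/[CH:1]=[CH2:6])c1` and the aldehyde is `FC(F)[CH:8]=[O:9]`. The diene chain runs C7, C3, C1, C6. C6 is a bare methylene end. C7 carries the 2-furyl group, joined through the ring carbon next to the furan oxygen. C8 is the carbonyl carbon, and it carries the difluoromethyl group. O9 is the carbonyl oxygen. The hydrogen member is `[CH2:7]=[CH:3][CH:1]=[CH2:6].FC(F)[CH:8]=[O:9]>>FC(F)[C@@H:8]1[CH2:7][CH:3]=[CH:1][CH2:6][O:9]1`. There C7 carries hydrogen, and that is the one change. The aldehyde stays as it was. The varied group stands directly on a reacting atom.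

Now the bonds. Two bonds form: C7-C8 and C6-O9. C8-O9 drops to a single bond. C7-C3 drops to a single bond, and so does C1-C6. C3-C1 rises to a double bond. I count the new ring: O9, C6, C1, C3, C7, C8. That makes six atoms. The 2-furyl product is `FC(F)[C@H:8]1[O:9][CH2:6][CH:1]=[CH:3][C@H:7]1c1ccco1`, with the furyl group on C7 and the difluoromethyl group on C8.

What should the furyl group do to the barrier? The forecaster reasoned that the two fluorines would make the carbonyl carbon strongly electrophilic. It reasoned that the diene would supply the electrons. The forecaster expected the barrier to depend mainly on how easily the diene would give up electron density. It thought that the furyl ring would donate and would raise the diene's highest occupied orbital. It thought that the ring would also spread positive character in the diene fragment. The forecaster concluded that the 2-furyl member would have the lower barrier. It guessed a definite gap between the two barriers as well.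

Unless the sentence names something else, read every energy as electronic energy at ωB97M-V/def2-TZVP on geometries from B3LYP-D3(BJ)/def2-SVP in the gas phase and every barrier as measured from the separated molecules. The direction comes now: the blind forecast that the 2-furyl member would have the lower barrier does not hold: the barrier in electronic energy above the separated molecules at ωB97M-V/def2-TZVP//B3LYP-D3(BJ)/def2-SVP in the gas phase for the hydrogen member, 19.5 kcal/mol, is lower than that for the 2-furyl member, 21.9 kcal/mol. On the size of the gap, the blind forecast of 2.0 kcal/mol for the gap by which the 2-furyl member would lie below the other, both barriers taken in electronic energy above the separated molecules at ωB97M-V/def2-TZVP//B3LYP-D3(BJ)/def2-SVP in the gas phase, came out 4.4 kcal/mol too large. With the 2-furyl group on C7, the barrier in electronic energy above the separated molecules at ωB97M-V/def2-TZVP//B3LYP-D3(BJ)/def2-SVP in the gas phase of the 2-furyl member lies 2.4 kcal/mol above that of the hydrogen member.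

Now I go to the two saddle points. I want distances and charges there. Charges are IAO charges and bond orders are Wiberg bond orders in the IAO basis, at B3LYP-D3(BJ)/def2-SVP. The varied group stands on C7. I take C7-C8 now. The calculation finds that C7-C8 at the transition state of the 2-furyl member, 2.12 Å, is longer than that bond at the transition state of the hydrogen member, 2.03 Å. Then I take C6-O9, the other new bond. In the optimised structures, C6-O9 at the transition state of the hydrogen member, 2.10 Å, is longer than that bond at the transition state of the 2-furyl member, 1.93 Å.

Next I look at the atoms that carry the new bonds. On the carbon with the varied group, the charge on C7 at the transition state of the hydrogen member, -0.28 e, is more negative than that at the transition state of the 2-furyl member, -0.16 e. On the oxygen, the charge on O9 at the transition state of the 2-furyl member, -0.41 e, is more positive than that at the transition state of the hydrogen member, -0.44 e. The two members are about the same in the charge on C6 and the charge on C8, all at the transition state.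

Where on the path does each saddle point stand? The transition state of the hydrogen member is early, and the transition state of the 2-furyl member is central. Then the end of the step: the reaction energy in electronic energy between the separate, relaxed molecules of the two sides at ωB97M-V/def2-TZVP//B3LYP-D3(BJ)/def2-SVP in the gas phase for the hydrogen member, -33.9 kcal/mol, is lower than that for the 2-furyl member, -28.5 kcal/mol. A second pair of barriers remains: the barrier in electronic energy above the separated molecules at B3LYP-D3(BJ)/def2-SVP in the gas phase for the hydrogen member, 13.8 kcal/mol, is lower than that for the 2-furyl member, 16.5 kcal/mol.

Does the barrier go along with the C7-C8 distance here?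

In this pair the lower barrier in electronic energy above the separated molecules at ωB97M-V/def2-TZVP//B3LYP-D3(BJ)/def2-SVP in the gas phase goes with the shorter C7-C8 distance at the transition state.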